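`C[CH:7]=[C:8]=O.O=[N+]([O-])c1cccc([CH:1]=[O:3])c1`

Bonds to make, C7-C1 and C8-O3, and double bonds to give up, C7-C8 and C1-O3: all four sit in the drawn step `C[CH:7]=[C:8]=O.O=[N+]([O-])c1cccc([CH:1]=[O:3])c1>>C[C@H:7]1[C:8](=O)[O:3][C@H:1]1c1cccc([N+](=O)[O-])c1`. As drawn, from left to right, this step is a [2+2] cycloaddition of a ketene with a carbonyl compound to a beta-lactone.

The ketene is `C[CH:7]=[C:8]=O`. C7 carries a methyl group and one hydrogen and is doubly bonded to C8. C8 carries two double bonds and nothing else, one to C7 and one to an oxygen atom that has no label and stays on it throughout.

The carbonyl partner is `O=[N+]([O-])c1cccc([CH:1]=[O:3])c1`, an aldehyde on a benzene ring. C1 is the aldehyde carbon: it carries one hydrogen and the ring, and it is doubly bonded to O3. A nitro group stands on the same ring, meta to the aldehyde, with one ring carbon between the two substituted positions. Its nitrogen has a formal positive charge and one of its oxygens a formal negative charge, and the group is drawn the same on both sides of the arrow.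

The two molecules join end to end. C7-C1 forms as a new carbon-carbon bond, and C8-O3 forms as a new carbon-oxygen bond. C7-C8 drops to a single bond, and C1-O3 drops to a single bond.

The product is `C[C@H:7]1[C:8](=O)[O:3][C@H:1]1c1cccc([N+](=O)[O-])c1`, and what is new in it is a four-membered ring of C7, C8, O3 and C1. C7 bears its methyl group and hydrogen, C1 bears its hydrogen and the nitrophenyl ring, and C8 is now a lactone carbonyl carbon. C7 and C1 are both drawn as stereocentres.

The geometries come from B3LYP-D3(BJ)/def2-SVP; the barriers, electronic energies in the gas phase, count from the separated molecules. This step's barrier is 24.3 kcal/mol at B3LYP/def2-SVP and 18.3 kcal/mol at B3LYP-D3(BJ)/def2-SVP: it moves by -6.0 kcal/mol. Its class, 357 steps computed alike, has a median of -5.8 kcal/mol for that change, with eight of ten from -7.6 kcal/mol to -4.4 kcal/mol: this step lies inside that span. What to allow for on a next step of this class computed alike: 1.8 kcal/mol around the barrier at B3LYP/def2-SVP with the class's median added, as in eight of ten or more of these steps. For this step the sum is 18.5 kcal/mol and the barrier at B3LYP-D3(BJ)/def2-SVP 18.3 kcal/mol: 0.2 kcal/mol apart, within the allowance.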